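`C[N@+:7](c1ccco1)([CH2:6][C:2]#[CH:5])[O-:8]>>C[N:7](c1ccco1)[O:8][CH:5]=[C:2]=[CH2:6]`

`COc1ccc([N@@+:7](C)([CH2:6][C:2]#[CH:5])[O-:8])cc1>>COc1ccc([N:7](C)[O:8][CH:5]=[C:2]=[CH2:6])cc1`

As drawn, from left to right, either reaction is a [2,3] shift of propargylamine N-oxides to O-allenyl hydroxylamines.

Same core in both, so start there. N7 carries a methyl group, O8 and the propargyl chain through C6, with a formal plus charge on N7 and a formal minus charge on O8. The chain runs from C6 to C2, and a triple bond joins C2 to C5, the terminal carbon with its hydrogen.

The 2-furyl member and the 4-methoxyphenyl member change the same bonds. C5-O8 forms and C6-N7 breaks. Along the chain, C2-C6 rises to a double bond and the C5-C2 triple bond drops to a double bond. N7 and O8 stay joined, and the formal charges are gone in the product.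

The one group that changes sits directly on N7, an atom whose bond to C6 breaks. In the 2-furyl member it is a five-membered ring with one ring oxygen, attached to N7 through the carbon next to that oxygen. In the 4-methoxyphenyl member it is a six-membered benzene ring with a methoxy group on the carbon opposite the one bonded to N7.

Each product is a hydroxylamine: N7 keeps its methyl group and its ring and is bonded through O8 to C5, one end of an allene chain running C5, C2, C6, with a terminal methylene at C6.

No structure is optimised anew for either level: the geometries are those of B3LYP-D3(BJ)/def2-SVP; two barriers that lie 1.0 kcal/mol or less apart count as too close to call; for either member a barrier is the height above the reactant at its lowest located minimum; the barriers are given in electronic energy, in the gas phase.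

The 2-furyl member comes to a barrier of 10.8 kcal/mol at B3LYP-D3(BJ)/def2-SVP, the 4-methoxyphenyl member to one of 13.1 kcal/mol: the 2-furyl member has the lower barrier, by 2.3 kcal/mol.

At B3LYP-D3(BJ)/def2-TZVP one finds a barrier of 12.3 kcal/mol for the 2-furyl member and of 14.7 kcal/mol for the 4-methoxyphenyl member: the two lie 2.4 kcal/mol apart, and the 2-furyl member has the lower barrier.

With the change of level the 2-furyl member's barrier moves by +1.5 kcal/mol and the 4-methoxyphenyl member's by +1.6 kcal/mol; the gap between the two, counted as the 4-methoxyphenyl member's barrier less the 2-furyl member's, changes from +2.3 kcal/mol to +2.4 kcal/mol, by 0.1 kcal/mol.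

Across 46 counted pairs of 36 reactions in this class, the same change of level moves a barrier by 1.7 kcal/mol in the median and a pair's gap by 0.1 kcal/mol, sizes without sign; eight of ten gaps move by 0.3 kcal/mol or less; where the gap is called at B3LYP-D3(BJ)/def2-SVP, in 18 pairs, the order holds at B3LYP-D3(BJ)/def2-TZVP in 14, turns in none and is too close to call in 4; the class's count takes in this pair too.

For a further pair of this class, the gap at B3LYP-D3(BJ)/def2-TZVP is estimated as the gap at B3LYP-D3(BJ)/def2-SVP, plus or minus 0.3 kcal/mol in eight cases of ten; a single barrier is another matter: its median move, 1.7 kcal/mol, is at least twice the gap's, 0.1 kcal/mol; none of these numbers says how accurate either level is.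

This pair's own move of the gap, 0.1 kcal/mol, lies within the 0.3 kcal/mol that covers eight cases of ten; the pair's order holds: the 2-furyl member has the lower barrier at B3LYP-D3(BJ)/def2-SVP and at B3LYP-D3(BJ)/def2-TZVP.

How often such an estimate holds was counted on some computed cases of the class; for further cases it may hold less often.

On the same geometries the more reliable ωB97M-V/def2-TZVP gives barriers of 21.1 kcal/mol for the 2-furyl member and 23.5 kcal/mol for the 4-methoxyphenyl member.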